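Take the step as drawn, `Br[C:8]([CH:7]=[CH2:9])=[CH2:4].O=[N+]([O-])/[CH:5]=[CH:2]/C(F)(F)F>>O=[N+]([O-])[C@H:5]1[CH2:4][C:8](Br)=[CH:7][CH2:9][C@@H:2]1C(F)(F)F`, and ask which bonds have to be made and which have to be broken. Two bonds form, C9-C2 and C4-C5. Does anything break outright? No: no atom leaves, and every atom of the two molecules ends up in the product. What changes besides is the bonding inside the two partners. C9-C7 drops to a single bond, C8-C4 drops to a single bond, C2-C5 drops to a single bond, and C7-C8 rises to a double bond. Walk round the product through C5, C4, C8, C7, C9 and C2 and you have gone round a ring of six carbons. Bromine stays on C8, the nitro group on C5 and the trifluoromethyl group on C2. As drawn, from left to right, this step is a Diels-Alder reaction.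

Now bring in the calculation. The saddle point and the minima on both sides were optimised at B3LYP-D3(BJ)/def2-SVP. At the saddle point the reacting atoms form a ring of six atoms, and the shape is endo, with the nitro group as the reference group. Every other level you meet here is a single point on those geometries. So what is open? How high is the barrier at each level? What does each change of level do to that number? And what does the reaction energy come to, level by level? Energies are given in electronic energy at B3LYP-D3(BJ)/def2-SVP in the gas phase and a barrier is counted from the separated molecules, unless something else is named.

Start with the shifts, and take the levels one at a time. Here is the first single point: from B3LYP-D3(BJ)/def2-SVP to B3LYP/6-31G(d)//B3LYP-D3(BJ)/def2-SVP the barrier, counted from the separated molecules, rises by 10.9 kcal/mol; both barriers are in electronic energy in the gas phase. What does the dispersion term do on its own? In the calculation, at B3LYP-D3(BJ)/def2-SVP, in electronic energy, the D3(BJ) dispersion term lowers the barrier, counted from the separated molecules, by 11.2 kcal/mol. Now change the basis set alone: from B3LYP-D3(BJ)/def2-SVP to B3LYP-D3(BJ)/def2-TZVP//B3LYP-D3(BJ)/def2-SVP the barrier, counted from the separated molecules, rises by 5.5 kcal/mol; both barriers are in electronic energy in the gas phase. Next, keep the basis set and take another functional: from B3LYP-D3(BJ)/def2-SVP to PBE0-D3(BJ)/def2-SVP//B3LYP-D3(BJ)/def2-SVP the barrier, counted from the separated molecules, falls by 1.2 kcal/mol; both barriers are in electronic energy in the gas phase. The last single point changes functional and basis set at once: from B3LYP-D3(BJ)/def2-SVP to ωB97M-V/def2-TZVP//B3LYP-D3(BJ)/def2-SVP the barrier, counted from the separated molecules, rises by 7.6 kcal/mol; both barriers are in electronic energy in the gas phase.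

With the shifts in hand, what are the barriers themselves? Level after level on the same structures (the saddle point and the minima on both sides, from B3LYP-D3(BJ)/def2-SVP), the barrier in electronic energy above the separated molecules in the gas phase reads 5.5 kcal/mol at B3LYP-D3(BJ)/def2-SVP, 16.4 kcal/mol at B3LYP/6-31G(d), 16.7 kcal/mol at B3LYP/def2-SVP, 11.0 kcal/mol at B3LYP-D3(BJ)/def2-TZVP, 4.3 kcal/mol at PBE0-D3(BJ)/def2-SVP and 13.1 kcal/mol at ωB97M-V/def2-TZVP.

Now turn to the two ends of the path, in the same order of levels. The calculation gives a reaction energy that comes to -55.8 kcal/mol between the separate, relaxed molecules of the two sides, in electronic energy at B3LYP-D3(BJ)/def2-SVP in the gas phase. Next come a reaction energy that comes to -45.5 kcal/mol between the separate, relaxed molecules of the two sides, in electronic energy at B3LYP/6-31G(d)//B3LYP-D3(BJ)/def2-SVP in the gas phase and a reaction energy that comes to -46.5 kcal/mol between the separate, relaxed molecules of the two sides, in electronic energy at B3LYP/def2-SVP//B3LYP-D3(BJ)/def2-SVP in the gas phase. After them stand a reaction energy that comes to -45.5 kcal/mol between the separate, relaxed molecules of the two sides, in electronic energy at B3LYP-D3(BJ)/def2-TZVP//B3LYP-D3(BJ)/def2-SVP in the gas phase, a reaction energy that comes to -65.9 kcal/mol between the separate, relaxed molecules of the two sides, in electronic energy at PBE0-D3(BJ)/def2-SVP//B3LYP-D3(BJ)/def2-SVP in the gas phase and a reaction energy that comes to -55.0 kcal/mol between the separate, relaxed molecules of the two sides, in electronic energy at ωB97M-V/def2-TZVP//B3LYP-D3(BJ)/def2-SVP in the gas phase.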